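`C=CC[N+:8](=[CH2:5])[O-:7].COC(OC)[CH:2]=[CH2:1]`

One swap separates these two reactions: the group on C2 of the alkene. It is dimethoxymethyl in `C=CC(OC)OC` and dimethylcarbamoyl in `C=CC(=O)N(C)C`; the partner `C=CC[N+](=C)[O-]` stays the same. Drawn out, the dimethoxymethyl case is `C=CC[N+:8](=[CH2:5])[O-:7].COC(OC)[CH:2]=[CH2:1]>>C=CC[N:8]1[CH2:5][CH2:1][C@@H:2](C(OC)OC)[O:7]1`, and the dimethylcarbamoyl case is `C=CC[N+:8](=[CH2:5])[O-:7].CN(C)C(=O)[CH:2]=[CH2:1]>>C=CC[N:8]1[CH2:5][CH2:1][C@@H:2](C(=O)N(C)C)[O:7]1`. Reading the labels: C5-C1 forms, O7-C2 forms, and the ring that closes in the product has five atoms, N8, C5, C1, C2 and O7. C5-N8 drops to a single bond, and C1-C2 drops to a single bond. The varied group sits directly on a reacting atom, C2, the one that takes on O7, with C1 next door.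

Open questions for myself: how high is the barrier with each group? Does the swap touch O7-C2, the bond at the substituted carbon, and does it reach C5-C1 at the other end? How evenly do the two new bonds come in? What charge sits on C1 and C2?

Convention for everything below: unless something else is named, barriers are counted from the separated molecules and given in electronic energy, in the gas phase, at ωB97M-V/def2-TZVP//B3LYP-D3(BJ)/def2-SVP. On the barrier itself, going from the dimethylcarbamoyl member to the dimethoxymethyl member raises the barrier in electronic energy above the separated molecules at ωB97M-V/def2-TZVP//B3LYP-D3(BJ)/def2-SVP in the gas phase by 4.9 kcal/mol, from 4.9 kcal/mol to 9.8 kcal/mol.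

Now the two transition states. In each, the reacting atoms form a ring of five atoms, and each is endo; in the dimethylcarbamoyl member, the amide carbonyl group is s-cis to the reacting C1-C2 double bond.

A definition before any bond talk: by bond order is meant the Wiberg bond order in the IAO basis, by charge the IAO charge, at B3LYP-D3(BJ)/def2-SVP. Take O7-C2 at the carbon carrying the group, then C5-C1: how far have they come, and what charge sits on C5 and O7? The two members are about the same in the mean share of their change in bond order that the two forming bonds have made, the charge on C5 and the charge on O7, all at the transition state. As for the place along the path, the transition state is early in both members. How evenly do the two new bonds change? The synchronicity at the transition state of the dimethoxymethyl member, 0.90, is larger than that at the transition state of the dimethylcarbamoyl member, 0.78.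

Now the two alkene carbons, starting at the one that carries the group. The charge on C2 at the transition state of the dimethylcarbamoyl member, -0.15 e, is more negative than that at the transition state of the dimethoxymethyl member, -0.10 e. At its neighbour, the charge on C1 at the transition state of the dimethoxymethyl member, -0.32 e, is more negative than that at the transition state of the dimethylcarbamoyl member, -0.28 e.

Where does the step end? The reaction energy in electronic energy between the separate, relaxed molecules of the two sides at ωB97M-V/def2-TZVP//B3LYP-D3(BJ)/def2-SVP in the gas phase for the dimethylcarbamoyl member, -37.7 kcal/mol, and that for the dimethoxymethyl member, -38.5 kcal/mol, are about the same.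

Last check, on how far the effect hangs on the level: the barrier in electronic energy above the separated molecules at B3LYP-D3(BJ)/def2-SVP in the gas phase for the dimethylcarbamoyl member, -1.8 kcal/mol, is lower than that for the dimethoxymethyl member, 3.3 kcal/mol.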